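At the reactant end of the path, nothing yet joins the two molecules of the step. One is nitrous oxide, `[N-:6]=[N+:2]=[O:8]`, a chain of three atoms with N2 in the middle and N6 and O8 at its ends. The other is the alkyne `C[C:1]#[C:7]c1ccc(F)cc1`, whose triple bond C7-C1 carries a methyl group on C1 and a fluorophenyl group on C7. As drawn, the step is `[N-:6]=[N+:2]=[O:8].C[C:1]#[C:7]c1ccc(F)cc1>>C[c:1]1[n:6][n:2][o:8][c:7]1-c1ccc(F)cc1`. As drawn, from left to right, this step is a 1,3-dipolar cycloaddition of nitrous oxide to an alkyne.

The drawing fixes which atoms are to be joined. Two bonds form, O8-C7 and N6-C1, each running from one end of the chain to one end of the triple bond. The drawn product has a ring of five atoms. In that ring N2 stands between N6 and O8, C1 keeps its methyl group and is bonded to N6, and C7 keeps its fluorophenyl group and is bonded to O8. In the drawn chain, N6 bears a formal negative charge and N2 a formal positive charge, while the drawn product carries no formal charge. What the drawing leaves open is the energy along the way, and that belongs to the calculation.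

Unless something else is named, an energy here is an electronic energy at B3LYP-D3(BJ)/def2-SVP in the gas phase and a barrier is counted from the complex of the two partners. The bond orders are of Wiberg's kind, in the IAO basis. The atoms to look at are O8 with C7 and N6 with C1, the partners in the two new bonds. In the calculation, the point at 3% of the stretch of the path in which the bonds change has an electronic energy at B3LYP-D3(BJ)/def2-SVP in the gas phase of 20.2 kcal/mol above the complex of the two partners, with 2.45 Å for O8-C7 (bond order 0.06), 2.36 Å for N6-C1 (0.08).

Where does the transition state lie? The transition state lies at 31% of the stretch of the path in which the bonds change. How high is the barrier? The calculation gives a barrier of 28.8 kcal/mol in electronic energy above the complex of the two partners at B3LYP-D3(BJ)/def2-SVP in the gas phase. Beside it stands a barrier of 32.9 kcal/mol in electronic energy above the complex of the two partners at ωB97M-V/def2-TZVP//B3LYP-D3(BJ)/def2-SVP in the gas phase. How far have the bond changes come at that saddle point? Judged by how far the bond changes have come at the transition state, 26% on average (under 40% early, over 60% late), the transition state is early; the per cent of the stretch says where it lies on the way, which is another measure. The path has a single stage.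

The view now returns to O8 and C7, and to N6 and C1, the atoms that the drawn ring joins across the two ends of the chain. Next, the point at 73% of the stretch of the path in which the bonds change has an electronic energy at B3LYP-D3(BJ)/def2-SVP in the gas phase of 1.1 kcal/mol below the complex of the two partners, with 1.78 Å for O8-C7 (bond order 0.75), 1.51 Å for N6-C1 (1.02). The path goes on beyond the point at 73% of that stretch: the energy there is still 38.5 kcal/mol above the minimum at the product end of the path. The step as a whole has a reaction energy that comes to -39.6 kcal/mol in electronic energy between the minima at the two ends of the path at B3LYP-D3(BJ)/def2-SVP in the gas phase.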